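`c1(C(F)(F)F)cc([c:5]c(NCc2sccc2)c1)N(C(=O)c1sccc1)C[CH:9]=[CH2:3]`

The bonds to watch are C3-C5 and C3-C9, in this reaction: `c1(C(F)(F)F)cc([c:5]c(NCc2sccc2)c1)N(C(=O)c1sccc1)C[CH:9]=[CH2:3]>>FC(F)(F)c1cc([c:5]2[CH2:3][CH:9]CN(c2c1)C(=O)c1sccc1)NCc1sccc1`. C3-C5 forms. C3-C9 turns into a single bond. Nothing is drawn as breaking.

The drawing shows an attack of an aryl radical on an allyl group that closes a six-membered ring.

What sits around these atoms? C5 is the ring carbon with the open valence in the reactant. One neighbour of C5 carries the amide nitrogen, and that nitrogen holds the allyl group and a thiophene carbonyl group. The other neighbour of C5 carries the amine nitrogen with its thienylmethyl group. The trifluoromethyl group stands para to C5. C3 is the terminal methylene of the allyl group, and C9 is the carbon bonded to it. In the product, C9 carries the open valence.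

So you have two questions about the structures. How far apart are C3 and C5 in the transition structure, and how long is C3-C9 there? The optimised transition state has a C3-C5 distance of 2.35 Å at the saddle point and a C3-C9 distance of 1.34 Å at the saddle. For the allyl double bond, compare a C3-C9 distance of 1.32 Å at the start of the path with C3-C9 measuring 1.49 Å at the product end of the path. The new bond shows a C3-C5 distance of 1.51 Å at the end of the path.

Now, how high is the climb? For the energies, values are gas-phase electronic energy, counted from the path's first minimum. The origin of both geometries and energies is a neural network potential, OrbMol v2. The calculation shows a barrier of 3.2 kcal/mol. And what is the energy balance of the whole step? This step comes with a reaction energy of -39.9 kcal/mol from the first minimum to the last. One initial conformer underlies the barrier. The potential stands in for ωB97M-V with def2-TZVPD.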